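In `C[N:9](O)[C:5](=[O:4])[CH2:7][C:2]#N>>[O:4]=[C:5]=[CH2:7].C[N:9](O)[C:2]#N`, which bonds have to be made and broken? N9-C2 has to be made, while C7-C2 and N9-C5 have to be broken. A carbon-nitrogen bond forms, a carbon-carbon bond breaks, a carbon-nitrogen bond breaks and a carbon-carbon single bond becomes a double bond: this step and the other members of its class, steps that start from one molecule, taken from two public data sets and computed anew, share this pattern of bonds. Of a structure only the changing bonds, and which of them have an atom in common, decide on membership; 10 non-hydrogen atoms is the largest member's size.

What are you looking at in the reactant? It is a single open-chain amide. C5 is the carbonyl carbon: it bears O4 and is bonded to N9 and to the methylene carbon C7. What does N9 carry besides C5? A methyl group and a hydroxy group. And C7? Two hydrogens and C2, the carbon of the cyano group, so C5 and C7 stand between N9 and C2 along the chain.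

Now take the changes at these atoms. N9-C2 forms, which puts the cyano carbon on the nitrogen. C7-C2 breaks, which takes the cyano group off C7. N9-C5 breaks, which takes N9 off the carbonyl carbon. C7-C5 rises to a double bond. At the saddle point, four of the five labelled atoms form a ring, and the other labelled atom lies outside it. What comes out? Two molecules. One is ketene, with O4 and the new double bond to C7 on C5, and C7 a methylene end. The other is a cyanamide, whose N9 bears the methyl group, the hydroxy group and the cyano group.

Both barriers are electronic energies in the gas phase, counted from the minimum at the reactant end of the path, on geometries from B3LYP-D3(BJ)/def2-SVP. At B3LYP/def2-SVP this step's barrier is 85.0 kcal/mol, at B3LYP-D3(BJ)/def2-SVP 83.7 kcal/mol: a move by -1.3 kcal/mol. The class's own record, 419 steps computed alike: a median move of -0.5 kcal/mol, eight of ten from -1.5 kcal/mol to +0.1 kcal/mol: this step lies inside that span. The class's median move, -0.5 kcal/mol, is small: what counts on a next step of this class computed alike is the allowance: the barrier at B3LYP/def2-SVP with the median added came within 1.0 kcal/mol of the barrier at B3LYP-D3(BJ)/def2-SVP in eight of ten or more of these steps. If nothing is added, this step's barrier at B3LYP/def2-SVP is 1.3 kcal/mol off the one at B3LYP-D3(BJ)/def2-SVP; with the median added the sum reads 84.5 kcal/mol and misses by 0.8 kcal/mol: within the allowance. This step is one of the 419 steps counted.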